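`N#C[C:5]#[N+:2][O-:1].O=C1C=CC(=O)[CH:3]=[C:7]1Br`

C5-C7 and O1-C3 are the bonds to make in `N#C[C:5]#[N+:2][O-:1].O=C1C=CC(=O)[CH:3]=[C:7]1Br>>N#C[C:5]1=[N:2][O:1][C@H:3]2C(=O)C=CC(=O)[C@@:7]12Br`.

As drawn, from left to right, this step is a 1,3-dipolar cycloaddition of a nitrile oxide to an alkene.

As drawn, no bond has to break outright: C5-N2 drops to a double bond and C7-C3 drops to a single bond, in the same step as the two new bonds. The nitrile oxide is a short chain of five heavy atoms. Reading along it, there is a cyano group on C5, a triple bond from C5 to N2, and a single bond from N2 to O1. N2 carries the formal plus charge and O1 the formal minus charge. The reacting ends are C5 and O1, with N2 between them, and neither end carries a hydrogen.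

The alkene partner is a bromobenzoquinone: a six-membered ring of carbon atoms with two carbonyl groups at opposite ring positions and two carbon-carbon double bonds. The double bond that reacts is C7-C3. C7 carries the bromine, C3 carries a hydrogen, and each of them is also bonded to a ring carbonyl carbon. The other ring double bond and both carbonyl groups appear unchanged on the right of the arrow. The pairing as drawn joins C5 to the bromine-bearing carbon and O1 to the hydrogen-bearing carbon.

In the product, a new five-membered ring of C5, N2, O1, C3 and C7 shares C7-C3 with the six-membered ring, and the formal charges are gone. The cyano group stays on C5. C3 now bears O1 and keeps its hydrogen, C7 now bears C5 and keeps its bromine, and both are drawn as stereocentres.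

Counted from the separated molecules; in this class two molecules meet at the saddle point; all at B3LYP-D3(BJ)/def2-SVP in the gas phase, the geometries and harmonic frequencies too. Vibrations keep half a quantum each even at absolute zero: the zero-point energy; its change on the way to the saddle point goes into the barrier. This reaction's barrier: 12.4 kcal/mol in electronic energy, 12.2 kcal/mol with zero-point energy; the correction is -0.2 kcal/mol. 1,460 reactions of the class are counted: their median correction is +0.8 kcal/mol, and four of five run from +0.2 kcal/mol to +1.2 kcal/mol. A margin of 0.6 kcal/mol around the electronic barrier plus 0.8 kcal/mol took in at least four in five of these reactions: keep it for a further reaction. Here: 13.2 kcal/mol by the sum, 12.2 kcal/mol by the calculation: 1.0 kcal/mol apart, outside the margin.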